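`C[S@@:7](=[O:2])[CH2:5][CH2:8]c1ccccc1F>>C[S:7][OH:2].Fc1ccccc1[CH:8]=[CH2:5]`

`C[S@@:7](=[O:2])[CH2:5][CH2:8]C=O>>C[S:7][OH:2].O=C[CH:8]=[CH2:5]`

The two reactions shown share their class: either one, taken from left to right as drawn, is a sulfoxide syn elimination.

Same in both, the 2-fluorophenyl member and the formyl member: one molecule on the left, two on the right, and the same named atoms doing the reacting. On the left, S7 carries a methyl group, O2 and C5; C5 is a methylene joined to C8, and C8 carries H8 and the varied group. On the right, one molecule is the small sulfur compound: S7 with its methyl group, bonded to O2, which bears the former H8. The other is an alkene, with C5 as its methylene end and C8 as its substituted carbon. The bond changes read alike for both members. New on the right: H8-O2. Gone from the left: H8-C8 and C5-S7. C8-C5 rises to a double bond, and the sulfur-oxygen bond, drawn double on the left, is drawn single on the right.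

The one group that changes stands on C8. In the 2-fluorophenyl member it is a benzene ring joined to C8 through one ring carbon, with fluorine on the ring carbon next to that one. In the formyl member it is a carbonyl carbon, bearing one hydrogen and a doubly bonded oxygen, joined to C8. On both sides of each reaction the group stands directly on C8, an atom whose bonds change.

A reaction energy is, for both members, the difference between the separate, relaxed molecules of the two sides, left-hand side subtracted from right-hand side; which member has the lower, that is the more negative, reaction energy is said only for differences above 1.0 kcal/mol; at neither level is a structure relaxed again: reactants and products stand as optimised at B3LYP-D3(BJ)/def2-SVP; what is compared throughout is the electronic reaction energy in the gas phase.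

At B3LYP/def2-SVP the reaction energy of the 2-fluorophenyl member is 3.6 kcal/mol and that of the formyl member 5.3 kcal/mol; the difference comes to 1.7 kcal/mol, and the lower value belongs to the 2-fluorophenyl member.

At B3LYP-D3(BJ)/def2-SVP, 12.0 kcal/mol is computed as the reaction energy of the 2-fluorophenyl member, 11.4 kcal/mol as that of the formyl member, 0.6 kcal/mol from each other: no lower member is named.

The difference, the formyl member's reaction energy less the 2-fluorophenyl member's, is itself a reaction energy: that of a formal exchange, the formyl member's reaction run forwards and the 2-fluorophenyl member's run backwards.

On going from B3LYP/def2-SVP to B3LYP-D3(BJ)/def2-SVP the reaction energy of the 2-fluorophenyl member shifts by +8.4 kcal/mol, the one of the formyl member by +6.1 kcal/mol; that takes the difference from +1.7 kcal/mol to -0.6 kcal/mol: a change of 2.3 kcal/mol.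

The count for this class covers 80 pairs built from 76 reactions: this change of level shifts a reaction energy by 7.2 kcal/mol and the difference within a pair by 0.8 kcal/mol, median sizes; in eight pairs out of ten the difference changes by at most 1.4 kcal/mol; for the 58 pairs that can be ranked at B3LYP/def2-SVP, the ranking at B3LYP-D3(BJ)/def2-SVP is the same in 39, reversed in 1 and too close to call in 18; this pair was itself counted for the class.

If a pair is a new one of this class, the difference at B3LYP/def2-SVP serves as the estimate at B3LYP-D3(BJ)/def2-SVP, to within 1.4 kcal/mol eight times out of ten; the lower member stays the lower in 39 of 58 pairs that can be ranked; for a single reaction energy the median shift is 7.2 kcal/mol: at least twice a difference's 0.8 kcal/mol; agreement between the two settings is counted; the accuracy of either level is a separate matter.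

Carried over unchanged, this pair's difference would be off by 2.3 kcal/mol, outside the 1.4 kcal/mol allowed; the 2-fluorophenyl member lies lower at B3LYP/def2-SVP, while at B3LYP-D3(BJ)/def2-SVP no lower member can be named.

How often such an estimate holds was counted on some computed cases of the class; for further cases it may hold less often.

On the same geometries the more reliable ωB97M-V/def2-TZVP gives reaction energies of +19.1 kcal/mol for the 2-fluorophenyl member and +17.4 kcal/mol for the formyl member. By those values the formyl member has the lower reaction energy.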